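The reaction as drawn is `c1(OC)c(cccc1)/[CH:3]=[CH:7]/[C:8](c1cc2n(ccc2)c(c1C)C(=O)c1ccccc1)=O.C[S-:2]>>c1c(OC)c([C@@H:3]([S:2]C)/[CH:7]=[C:8](/[O-])c2cc3cccn3c(C(=O)c3ccccc3)c2C)ccc1`. In kind, the step is a conjugate addition of a thiolate to an unsaturated carbonyl compound. On the left stand the substrate and the methanethiolate. In the substrate, C3 and C7 are joined by a double bond, and C3 carries a ring with a methoxy group in the ortho position. C8 bears the ketone oxygen and a fused bicyclic ring system, which carries a benzoyl group and a methyl group. In the methanethiolate, S2 bears the negative charge. On the right, C3-S2 is a new bond, C3-C7 becomes a single bond, C7-C8 becomes double, and the oxygen on C8 becomes singly bonded and bears the charge.

What can be reasoned from these structures? The forecaster was given the structures, the bonds that change, the method and the questions, and no number. The forecaster reasoned that a thiolate in the gas phase carries concentrated charge, and that the product should spread it over the enolate and into the acyl ring system, though that last part is mistaken: the ring system on C8 is only cross-conjugated, and the enolate shares its charge between C7 and the oxygen. It reasoned that this spreading should favour the addition. The forecaster argued that the thiolate should give up contacts with polarized hydrogens of the substrate as it moved to C3. It judged that this loss should keep the barrier above zero. The aryl ring on C3 would lose its conjugation with the alkene. Its ortho methoxy group was thought to lower the electrophilicity of C3. Both effects should raise the barrier somewhat. The ketone at C8 could help spread the charge, but the adjacent ring methyl might twist its carbonyl out of plane. The forecaster reasoned that sulfur's large radius should leave the forming C3-S2 bond much longer than a finished bond at the transition state.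

How large is the barrier, then? Only a calculation can say.

OrbMol v2 (a neural network potential) yielded the energies and structures. The potential imitates ωB97M-V/def2-TZVPD. A small network trained on like steps at the potential's target DFT level corrected geometries and energies alike. Barriers count from the complex of both partners, as gas-phase electronic energy. This step has an activation barrier of 2.6 kcal/mol. The blind forecast of 6.0 kcal/mol for the barrier ended up 3.4 kcal/mol too high. The start is one located arrangement of the partners, in one conformer, which need not be the lowest.

What about the energy of the step as a whole? The computation yields a reaction energy that comes to -2.1 kcal/mol from start to end of the path.

How far have the bonds come at the transition state, and what measures that? Bond orders (Wiberg) and charges were computed with GFN2-xTB. The saddle point shows C3-S2 with a bond order of 0.39 in the transition state, C3-C7 with a bond order of 1.43 and C7-C8 with a bond order of 1.24.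

Has charge moved between the partners there? The methanethiolate has given up electron density at the saddle point, and the substrate has taken up electron density at the saddle point.

That leaves the distance between the two atoms of the new bond. The optimised structures have C3-S2 at 1.89 Å at the end of the path and a C3-S2 distance of 2.35 Å in the transition state. The forecast of 2.45 Å for C3-S2 lay 0.10 Å too long. One barrier of the step, forward or back, lies near the error of the method. The saddle point lies below the separated partners.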